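The question is what the step `C[C:6]#[N+:2][CH2-:1].C[C:3](Oc1ccccc1)=[CH2:7]>>C[C:6]1=[N:2][CH2:1][CH2:7][C@:3]1(C)Oc1ccccc1` builds, and between which atoms. The step drawn here, read from left to right, is a 1,3-dipolar cycloaddition of a nitrile ylide to an alkene.

C6 of the nitrile ylide `[CH2-:1][N+:2]#[C:6]C` carries a methyl group and is drawn triply bonded to N2, which bears a positive formal charge; the other neighbour of N2 is C1, a methylene carbon with a negative formal charge. In the alkene `[CH2:7]=[C:3](C)Oc1ccccc1`, C3 carries a methyl group and a phenoxy group, and C7 is the methylene end. The product `C[C:6]1=[N:2][CH2:1][CH2:7][C@:3]1(C)Oc1ccccc1` is a five-membered ring with one nitrogen atom, made up of C6, N2, C1, C7 and C3. Two bonds are new on the product side: C6-C3 forms between the ylide's methyl-bearing carbon and the alkene's phenoxy-bearing carbon, and C1-C7 forms between the two methylene carbons. No link between two atoms is gone. C3-C7 drops to a single bond, and the ylide's triple bond is drawn double in the ring. N2 and C1 carry no formal charge in the product. C3 is a stereocentre there, drawn with one configuration, and its four neighbours are the oxygen of the phenoxy group, the methyl carbon, C6 and C7.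

Both levels are run on one set of geometries, from B3LYP-D3(BJ)/def2-SVP; a reaction energy is the difference between the separate, relaxed molecules of the two sides; the comparison is of electronic energies in the gas phase. The reaction energy of this step is -68.6 kcal/mol at B3LYP-D3(BJ)/def2-SVP, -74.8 kcal/mol at ωB97M-V/def2-TZVP; that is a shift of -6.2 kcal/mol. Among the 262 steps counted for this class, the shift has a median of -6.6 kcal/mol, eight of ten from -7.9 kcal/mol to -5.8 kcal/mol; among those counted, this step lies inside that span. With a further step of this class in hand, the class's rule gives its reaction energy at ωB97M-V/def2-TZVP as the one at B3LYP-D3(BJ)/def2-SVP less 6.6 kcal/mol, usually to within 1.3 kcal/mol (how far the span above reaches from its median); such a margin covers the move from one level to the other and says nothing of the error left at the second. Worked on this step, -68.6 kcal/mol less 6.6 kcal/mol makes -75.2 kcal/mol; the value computed at ωB97M-V/def2-TZVP is -74.8 kcal/mol, a gap of 0.4 kcal/mol, inside the margin.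

How often such an estimate holds was counted on some computed cases of the class; for further cases it may hold less often.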